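Which bonds are made and broken, and at which atoms, in the step `C/[N:5]=[N+:1](\C)[N-:8]c1c(F)c(F)c(F)c(F)c1F.Cl[C:9]#[CH:6]>>C[N:5]1[N:1](C)[N:8](c2c(F)c(F)c(F)c(F)c2F)[C:9](Cl)=[CH:6]1`?

As drawn, from left to right, this step is a 1,3-dipolar cycloaddition of an azimine to an alkyne.

Two bonds form, N5-C6 and N8-C9, each joining an end of the nitrogen chain to a carbon of the alkyne. No bond is drawn as broken outright: N5-N1 drops to a single bond and C6-C9 drops to a double bond.

In the azimine the chain runs N5, N1, N8. N5 carries a methyl group and is double-bonded to N1. N1, the middle atom, carries the second methyl group and the formal positive charge. N8 carries the formal negative charge and a pentafluorophenyl ring, with five fluorine atoms on its six carbons. In the alkyne, chloroethyne, C9 carries the chlorine and C6 the hydrogen. The pairing as drawn puts the methyl-bearing N5 on the hydrogen-bearing C6 and the aryl-bearing N8 on the chlorine-bearing C9. The product is a five-membered ring in the order N5, N1, N8, C9, C6, drawn with no formal charge on any atom. The double bond left in that ring joins C9, with its chlorine, to C6, with its hydrogen.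

As its zero a barrier has the separated molecules; nothing was optimised in a solvent model: the gas-phase geometries are kept, and the energy in such a model is computed on them as they are; one level serves throughout, B3LYP-D3(BJ)/def2-SVP, and the energies are electronic.

For this step the calculation gives a barrier of 14.9 kcal/mol in a conductor-like polarizable continuum model of acetonitrile and of 13.4 kcal/mol in the SMD (solvation model based on density) continuum model of acetonitrile: a change of -1.5 kcal/mol.

Taking the 418 counted steps of the class together, eight of ten shifts lie from -1.5 kcal/mol to -0.5 kcal/mol, around a median of -1.0 kcal/mol; this step belongs to those counted and lies at the lower edge of that span.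

As for a further step of this class, the estimate of the barrier in the SMD model of acetonitrile is the value in the conductor-like model of acetonitrile less 1.0 kcal/mol; the margin that goes with the estimate is 0.5 kcal/mol (so far does the span reach from its median); the margin takes up the spread of the shift: how near a continuum model comes to a real solvent is another matter.

Worked through for this step, 14.9 kcal/mol less 1.0 kcal/mol equals 13.9 kcal/mol, and the calculation in the SMD model of acetonitrile has 13.4 kcal/mol, a distance of 0.5 kcal/mol, inside the margin; without the 1.0 kcal/mol of the rule the gap is 1.5 kcal/mol.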